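Notes to self, starting with the bonds in `F[C:8]([C+](Cl)[CH:2]=[CH2:6])=[CH2:3]>>F[C:8]1=C(Cl)[CH+:2][CH2:6][CH2:3]1`. C6-C3 forms: that is the one new bond, and it joins the two methylene ends of the chain. No bond in the drawing breaks outright. C6-C2 drops to a single bond, and C8-C3 drops to a single bond. The link between C8 and the chlorine-bearing carbon is drawn single on the left and double on the right.

The step drawn here, read from left to right, is a 4 pi electrocyclic ring closure of a pentadienyl cation.

Walk along the chain: five carbons, in the order C3, C8, the chlorine-bearing carbon, C2, C6. Fluorine sits on C8, which is bonded to the reacting end C3. Chlorine sits on the middle carbon, and that carbon holds the formal positive charge on the left. On the right the formal charge stands on C2. C3 and C6 carry hydrogens and nothing else. The product holds a five-membered ring.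

What needs settling? How close are C6 and C3 at the saddle point? How much of the new bond exists there, and what has become of the two bonds drawn double? Do the reacting ends take on charge along the way? How high is the climb, and where does the step end?

The optimised saddle point has C6-C3 at 2.31 Å at the transition state, against C6-C3 at 1.54 Å at the product end of the path. For a measure of bonding, by bond order is meant the Wiberg bond order in the IAO basis, by charge the IAO charge, at B3LYP-D3(BJ)/def2-SVP. The transition state carries a bond order of 0.35 for C6-C3 at the transition state, and C6-C3 has covered 31% of the way to its product bond order. The two bonds drawn double on the left show a bond order of 1.45 for C6-C2 and a bond order of 1.44 for C8-C3.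

Where does that place the saddle point along the path? The transition state is early, and along the path the bonds change in one stage.

Now the charge on the two reacting ends. The calculation has a charge of -0.12 e on C6 at the reactant end of the path, beside a charge of -0.14 e on C6 at the transition state. The other end shows a charge of -0.18 e on C3 at the reactant end of the path, beside a charge of -0.21 e on C3 at the transition state.

Now the height. The level is PBE0-D3(BJ)/def2-TZVP//B3LYP-D3(BJ)/def2-SVP in the gas phase and the energies are given in electronic energy, unless something else is named; a barrier is counted from the reactant at its lowest located minimum. In the calculation, keeping the structures of the saddle point and of the minima on both sides as B3LYP-D3(BJ)/def2-SVP gave them, the barrier in electronic energy above the reactant at its lowest located minimum in the gas phase is 14.1 kcal/mol at B3LYP-D3(BJ)/def2-SVP, 12.4 kcal/mol at M06-2X/6-311+G(d,p), 13.2 kcal/mol at ωB97X-D/def2-SVP, 11.3 kcal/mol at ωB97X-D/def2-TZVP and 9.9 kcal/mol at PBE0-D3(BJ)/def2-TZVP.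

What does a surrounding continuum do to the climb? Going from the gas phase to the SMD (solvation model based on density) continuum model of acetonitrile at B3LYP-D3(BJ)/def2-SVP, in electronic energy, lowers the barrier, counted from the reactant at its lowest located minimum, by 5.7 kcal/mol. For the other medium, going from the gas phase to the SMD (solvation model based on density) continuum model of toluene at B3LYP-D3(BJ)/def2-SVP, in electronic energy, lowers the barrier, counted from the reactant at its lowest located minimum, by 2.9 kcal/mol.

Where does the step end? The five-membered ring comes out at a reaction energy of -27.8 kcal/mol in electronic energy between the separate, relaxed molecules of the two sides at PBE0-D3(BJ)/def2-TZVP//B3LYP-D3(BJ)/def2-SVP in the gas phase.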